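What can be read off before any number? The drawing comes first: `C[C:6](=O)[N:2](C)/[CH:1]=[N:9]/c1cccc(F)c1>>C[C:6](=O)[N:9](c1cccc(F)c1)/[CH:1]=[N:2]/C`. On the left, N2 carries a methyl group and the acetyl group through C6, C1 bears one hydrogen and links N2 to N9, and N9 carries the fluorinated aryl ring. On the right, C6 sits on N9 beside that ring, and N2 keeps its methyl group alone. As drawn, from left to right, this step is a 1,3-shift of an acyl group between the two nitrogens of an amidine. The bond C6-N9 forms and the bond C6-N2 breaks. In the drawing, N2-C1 rises to a double bond and C1-N9 drops to a single bond.

What should that cost? The forecaster pictured the lone pair of N9 attacking C6 inside a ring of C6, N2, C1 and N9. The forecaster reasoned that the aryl ring would draw on that lone pair and make N9 a weaker nucleophile. It argued that the transition state would also partly give up the amide character of the reactant. And the two ends? The forecaster judged the amide on the aryl-bearing nitrogen to be the weaker arrangement. It reasoned that the reactant would also gain from the aryl group conjugating with the carbon-nitrogen double bond. It expected both effects to favour the reactant, so that the step would run uphill.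

A height needs a convention: barriers are counted from the reactant at its lowest located minimum; unless something else is named they are given in electronic energy, in the gas phase, at ωB97M-V/def2-TZVP//B3LYP-D3(BJ)/def2-SVP. The calculation arrives at a barrier of 40.7 kcal/mol in electronic energy above the reactant at its lowest located minimum at ωB97M-V/def2-TZVP//B3LYP-D3(BJ)/def2-SVP in the gas phase. The blind forecast of 33.0 kcal/mol for the barrier in electronic energy above the reactant at its lowest located minimum at ωB97M-V/def2-TZVP//B3LYP-D3(BJ)/def2-SVP in the gas phase was 7.7 kcal/mol too low.

What happens once the vibrations enter? Zero-point energy gives a barrier of 38.7 kcal/mol in electronic energy with zero-point energy above the reactant at its lowest located minimum at ωB97M-V/def2-TZVP//B3LYP-D3(BJ)/def2-SVP in the gas phase. The enthalpy gives a barrier of 38.7 kcal/mol in enthalpy above the reactant at its lowest located minimum at ωB97M-V/def2-TZVP//B3LYP-D3(BJ)/def2-SVP in the gas phase. The free energy of activation is the free-energy difference between the saddle point and the reactant, the quantity that enters the rate of the step. Here the climb comes to a barrier of 38.7 kcal/mol in free energy (harmonic, 1 atm) above the reactant at its lowest located minimum at ωB97M-V/def2-TZVP//B3LYP-D3(BJ)/def2-SVP in the gas phase. Treating the low modes after Grimme yields a barrier of 38.8 kcal/mol in free energy (low modes after Grimme, 1 atm) above the reactant at its lowest located minimum at ωB97M-V/def2-TZVP//B3LYP-D3(BJ)/def2-SVP in the gas phase. With the other standard state come a barrier of 38.7 kcal/mol in free energy (harmonic, 1 M) above the reactant at its lowest located minimum at ωB97M-V/def2-TZVP//B3LYP-D3(BJ)/def2-SVP in the gas phase and a barrier of 38.8 kcal/mol in free energy (low modes after Grimme, 1 M) above the reactant at its lowest located minimum at ωB97M-V/def2-TZVP//B3LYP-D3(BJ)/def2-SVP in the gas phase.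

What if the method changes while the geometries stay put? On the geometries optimised at B3LYP-D3(BJ)/def2-SVP, the saddle point's and those of the minima on both sides, the barrier in electronic energy above the reactant at its lowest located minimum in the gas phase comes to 38.9 kcal/mol at B3LYP-D3(BJ)/def2-SVP, 37.9 kcal/mol at PBE0-D3(BJ)/def2-SVP, 40.1 kcal/mol at ωB97X-D/6-311+G(d,p), 39.9 kcal/mol at ωB97X-D/def2-SVP and 40.7 kcal/mol at ωB97M-V/def2-TZVP. How far do these sit from the geometry's own level? Going from B3LYP-D3(BJ)/def2-SVP to ωB97X-D/6-311+G(d,p)//B3LYP-D3(BJ)/def2-SVP, in electronic energy in the gas phase, raises the barrier, counted from the reactant at its lowest located minimum, by 1.2 kcal/mol. Next, going from B3LYP-D3(BJ)/def2-SVP to PBE0-D3(BJ)/def2-SVP//B3LYP-D3(BJ)/def2-SVP, in electronic energy in the gas phase, moves the barrier, counted from the reactant at its lowest located minimum, by 1.0 kcal/mol, which counts as about the same. Likewise, going from B3LYP-D3(BJ)/def2-SVP to ωB97X-D/def2-SVP//B3LYP-D3(BJ)/def2-SVP, in electronic energy in the gas phase, moves the barrier, counted from the reactant at its lowest located minimum, by 1.0 kcal/mol, which counts as about the same.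

And a surrounding medium? Going from the gas phase to a conductor-like polarizable continuum model of acetonitrile at B3LYP-D3(BJ)/def2-SVP, in electronic energy, moves the barrier, counted from the reactant at its lowest located minimum, by 0.8 kcal/mol, which counts as about the same. In the same way, going from the gas phase to the SMD (solvation model based on density) continuum model of acetonitrile at B3LYP-D3(BJ)/def2-SVP, in electronic energy, moves the barrier, counted from the reactant at its lowest located minimum, by 1.0 kcal/mol, which counts as about the same. Likewise, going from the gas phase to a conductor-like polarizable continuum model of toluene at B3LYP-D3(BJ)/def2-SVP, in electronic energy, moves the barrier, counted from the reactant at its lowest located minimum, by 0.4 kcal/mol, which counts as about the same.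

Where does the step lead? The path shows a 10.3 kcal/mol reaction energy in electronic energy between the minima at the two ends of the path at ωB97M-V/def2-TZVP//B3LYP-D3(BJ)/def2-SVP in the gas phase. The geometry's own level gives an 11.9 kcal/mol reaction energy in electronic energy between the minima at the two ends of the path at B3LYP-D3(BJ)/def2-SVP in the gas phase. The calculation adds a 4.9 kcal/mol reaction energy in electronic energy between the separate, relaxed molecules of the two sides at ωB97M-V/def2-TZVP//B3LYP-D3(BJ)/def2-SVP in the gas phase. The blind forecast of 3.0 kcal/mol for the reaction energy in electronic energy between the separate, relaxed molecules of the two sides at ωB97M-V/def2-TZVP//B3LYP-D3(BJ)/def2-SVP in the gas phase was 1.9 kcal/mol too low, which counts as a hit.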